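Exam question: for the step `c1coc([C:2]#[CH:9])c1.C[S:8][OH:6]>>C[S@:8](/[CH:9]=[CH:2]/c1ccco1)=[O:6]`, state which bonds change and follow the energy along the path from the reactant end to the product end.

On the left stand two molecules. In the first, a furan ring of five atoms carries a carbon-carbon triple bond at the ring carbon next to the ring oxygen. C2 is the alkyne carbon bonded to that ring carbon, and C9 is the terminal alkyne carbon, with one hydrogen of its own. In the second molecule, S8 bears a methyl group and O6, and O6 bears H6. On the right, S8 still bears the methyl group and O6, with S8-O6 raised from a single to a double bond as drawn, and it is now bonded to C9. C9 keeps its own hydrogen, C2 keeps the furan ring and now carries the former H6, and C2 and C9 are joined by a double bond as drawn.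

Two bonds form, C2-H6 and C9-S8, and one bond breaks, O6-H6. The hydrogen H6 thus passes from O6 to C2, the carbon that bears the ring, while S8 goes to the terminal carbon C9. The methyl group on S8 and the furan ring on C2 take no part in the drawn bond changes. The drawn changes thus touch five atoms: C2, C9, S8, O6 and H6. The step drawn here, read from left to right, is a syn addition of a sulfenic acid to an alkyne over five centres, giving the vinyl sulfoxide.

In the calculation, the level is B3LYP-D3(BJ)/def2-SVP in the gas phase, the energies are given in electronic energy and a barrier is counted from the complex of the two partners, unless something else is named. Bond orders are Wiberg bond orders in the IAO basis.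

Take C2, S8 and H6 on the climb from the reactant end. 24% of the way along the stretch of the path in which the bonds change, the electronic energy at B3LYP-D3(BJ)/def2-SVP in the gas phase lies 10.0 kcal/mol above the complex of the two partners; C2-H6 measures 1.86 Å (bond order 0.09), C9-S8 measures 2.60 Å (0.18), O6-H6 measures 1.00 Å (0.76).

Where does the transition state lie? The transition state comes at 50% of the stretch of the path in which the bonds change. How high does it stand? The calculation gives a barrier of 14.0 kcal/mol in electronic energy above the complex of the two partners at B3LYP-D3(BJ)/def2-SVP in the gas phase. Beside it stands a barrier of 17.0 kcal/mol in electronic energy above the complex of the two partners at ωB97M-V/def2-TZVP//B3LYP-D3(BJ)/def2-SVP in the gas phase.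

How far have the three drawn bonds come at that point? The three forming and breaking bonds have made 37% of their change in bond order at the transition state, on average: by that measure (under 40% early, over 60% late) it is early; where it lies on the way, in per cent of the stretch, is another measure. Which of the bonds is furthest along at the transition state? At the transition state, C9-S8 is further along than C2-H6, and at the transition state, C9-S8 is further along than O6-H6.

Do O6-H6 and C2-H6 change together or one after the other? Along the path O6-H6 and C2-H6 change together. Along the path the bonds change in one stage.

Beyond the transition state the same atoms come up again. Take C9-S8 and the two bonds at H6. 97% of the way along the stretch of the path in which the bonds change, the electronic energy at B3LYP-D3(BJ)/def2-SVP in the gas phase lies 12.4 kcal/mol below the complex of the two partners; C2-H6 measures 1.10 Å (bond order 0.85), C9-S8 measures 1.86 Å (0.84), O6-H6 measures 1.89 Å (0.06).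

The path goes on beyond the point at 97% of that stretch: the energy there is still 8.1 kcal/mol above the minimum at the product end of the path. The step has a reaction energy of -20.5 kcal/mol in electronic energy between the minima at the two ends of the path at B3LYP-D3(BJ)/def2-SVP in the gas phase. Oxidised sulfur needs a larger basis than def2-SVP. B3LYP-D3(BJ)/def2-SVP puts this step's reaction energy too high: on the same geometries ωB97M-V/def2-TZVP gives -27.6 kcal/mol.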